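Which bonds change in the step `C[Si](C)(C)O[C:6](/[CH:2]=[CH:9]\[CH:4]=[CH2:5])=[CH2:3]>>C[Si](C)(C)O[C:6]1=[CH:2][CH:9]=[CH:4][CH2:5][CH2:3]1`, and how high is its barrier?

The bond to be made is C5-C3, which joins the two methylene ends of the chain, and no bond is broken outright; all the other changes are changes of order. Read along the reactant, the carbons run C3, C6, C2, C9, C4, C5, with double bonds at C6-C3, C9-C2 and C5-C4 and single bonds at C2-C6 and C4-C9. The C9-C2 double bond is drawn with C6 and C4 cis to each other. C6 is the one chain carbon that bears a substituent other than hydrogen, the trimethylsilyl ether oxygen.

In the product, C5-C3 closes a ring. The product as drawn holds a six-membered ring of carbon atoms. Around that ring, C2-C6 rises to a double bond and C4-C9 rises to a double bond, while C6-C3 drops to a single bond, C5-C4 drops to a single bond and C9-C2 drops to a single bond. The reactant has three carbon-carbon double bonds and the product two, so the electron pair of the lost double bond ends up in the new bond C5-C3. Three curved arrows written round the six carbons cover all six changes. No hydrogen changes its carbon: C3 and C5 are methylene groups on both sides, and C2, C9 and C4 each carry one hydrogen on both sides. The oxygen stays on C6, and the silyl enol ether unit survives as drawn, with its double bond running to C2 in place of C3. The structures leave one thing open, the height of the barrier.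

Energies are electronic, at B3LYP-D3(BJ)/def2-SVP; the barrier is counted from the minimum at the reactant end of the path; each number in a solvent rests on single points at the gas-phase geometries and is set against the gas phase; 0.5 kcal/mol or less counts as about the same. For this ring closure the calculation finds a barrier of 20.4 kcal/mol in the gas phase. For acetonitrile, the conductor-like model lowers the barrier by 0.3 kcal/mol; SMD lowers it by 0.9 kcal/mol: the first counts as about the same as in the gas phase. For toluene, the conductor-like model lowers the barrier by 0.2 kcal/mol; SMD lowers it by 0.6 kcal/mol: the first counts as about the same as in the gas phase. In the conductor-like model the barrier comes out about the same in acetonitrile and in toluene: 0.1 kcal/mol apart. By charge is meant the IAO charge. The labelled atoms are the six chain carbons C2, C3, C4, C5, C6 and C9 as drawn, and at them C5-C3 forms, C4-C9 rises to a double bond, C2-C6 rises to a double bond, C5-C4 drops to a single bond, C9-C2 drops to a single bond and C6-C3 drops to a single bond. Signs aside, the labelled atoms bear about as much charge at the transition state as at the reactant end of the path. Of every 100 steps computed alike whose labelled atoms bear about as much charge, signs aside, at the transition state, acetonitrile in the conductor-like model lowers the barrier in 48, leaves it about the same in 35 and raises it in 17: this step is one of the 35 with about the same barrier; in SMD acetonitrile lowers this step's barrier.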